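What can be trusted before any number arrives? Only the drawing. The reactant `CC[C@H:3]1[O:4][C:6](=O)[C:5]1(C)C` holds a four-membered ring. C3 carries an ethyl group and one hydrogen, C5 carries two methyl groups, and C6 carries the carbonyl oxygen outside the ring. O4 links C3 to C6.

What has to change? C5-C3 breaks and O4-C6 breaks. C5-C6 rises to a double bond, and C3-O4 rises to a double bond. The products are `CCC=O` and `CC(C)=C=O`.

As drawn, from left to right, this step is a [2+2] cycloreversion of a beta-lactone to a ketene and a carbonyl compound.

Two things remain open. How high is the barrier, and what is the reaction energy? A sceptic adds a third question: how much does each figure depend on the level that delivers it?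

The saddle point and the minima on both sides were optimised at B3LYP-D3(BJ)/def2-SVP, and each further level here is a single point on those geometries. The level is B3LYP-D3(BJ)/def2-SVP in the gas phase and the energies are given in electronic energy, unless something else is named; a barrier is counted from the reactant at its lowest located minimum.

What does the geometry's own level report? The calculation finds a 56.0 kcal/mol barrier in electronic energy above the reactant at its lowest located minimum at B3LYP-D3(BJ)/def2-SVP in the gas phase. For the two sides it has a reaction energy in electronic energy between the separate, relaxed molecules of the two sides at B3LYP-D3(BJ)/def2-SVP in the gas phase that comes to 34.0 kcal/mol.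

Is that figure tied to this level? Keep the basis set and ask the two further levels that use it. The first of them brings a 56.7 kcal/mol barrier in electronic energy above the reactant at its lowest located minimum at B3LYP/def2-SVP//B3LYP-D3(BJ)/def2-SVP in the gas phase. Beside that barrier stands a reaction energy in electronic energy between the separate, relaxed molecules of the two sides at B3LYP/def2-SVP//B3LYP-D3(BJ)/def2-SVP in the gas phase that comes to 28.1 kcal/mol. In electronic energy in the gas phase, the change from B3LYP-D3(BJ)/def2-SVP to B3LYP/def2-SVP//B3LYP-D3(BJ)/def2-SVP moves the barrier, counted from the reactant at its lowest located minimum, by 0.7 kcal/mol, which counts as about the same.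

The second brings a 65.2 kcal/mol barrier in electronic energy above the reactant at its lowest located minimum at ωB97X-D/def2-SVP//B3LYP-D3(BJ)/def2-SVP in the gas phase. Beside it stands a reaction energy in electronic energy between the separate, relaxed molecules of the two sides at ωB97X-D/def2-SVP//B3LYP-D3(BJ)/def2-SVP in the gas phase that comes to 39.8 kcal/mol. In electronic energy in the gas phase, the change from B3LYP-D3(BJ)/def2-SVP to ωB97X-D/def2-SVP//B3LYP-D3(BJ)/def2-SVP raises the barrier, counted from the reactant at its lowest located minimum, by 9.2 kcal/mol.

And if that functional stays while the basis set changes? This single point yields a 62.4 kcal/mol barrier in electronic energy above the reactant at its lowest located minimum at ωB97X-D/6-311+G(d,p)//B3LYP-D3(BJ)/def2-SVP in the gas phase. With it comes a reaction energy in electronic energy between the separate, relaxed molecules of the two sides at ωB97X-D/6-311+G(d,p)//B3LYP-D3(BJ)/def2-SVP in the gas phase that comes to 35.4 kcal/mol. In electronic energy in the gas phase, the change from B3LYP-D3(BJ)/def2-SVP to ωB97X-D/6-311+G(d,p)//B3LYP-D3(BJ)/def2-SVP raises the barrier, counted from the reactant at its lowest located minimum, by 6.4 kcal/mol.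

Two levels remain, and they share one basis set. What do they report? The first supplies a 59.3 kcal/mol barrier in electronic energy above the reactant at its lowest located minimum at PBE0-D3(BJ)/def2-TZVP//B3LYP-D3(BJ)/def2-SVP in the gas phase. Its partner figure is a reaction energy in electronic energy between the separate, relaxed molecules of the two sides at PBE0-D3(BJ)/def2-TZVP//B3LYP-D3(BJ)/def2-SVP in the gas phase that comes to 37.7 kcal/mol. In electronic energy in the gas phase, the change from B3LYP-D3(BJ)/def2-SVP to PBE0-D3(BJ)/def2-TZVP//B3LYP-D3(BJ)/def2-SVP raises the barrier, counted from the reactant at its lowest located minimum, by 3.3 kcal/mol.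

The last one supplies a 60.1 kcal/mol barrier in electronic energy above the reactant at its lowest located minimum at M06-2X/def2-TZVP//B3LYP-D3(BJ)/def2-SVP in the gas phase. Its partner figure is a reaction energy in electronic energy between the separate, relaxed molecules of the two sides at M06-2X/def2-TZVP//B3LYP-D3(BJ)/def2-SVP in the gas phase that comes to 33.8 kcal/mol. In electronic energy in the gas phase, the change from B3LYP-D3(BJ)/def2-SVP to M06-2X/def2-TZVP//B3LYP-D3(BJ)/def2-SVP raises the barrier, counted from the reactant at its lowest located minimum, by 4.1 kcal/mol.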